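Notes to self on what "the barrier" means for one substitution step, `CC(C)(C)[S-:5].CC(=O)[CH2:1][Br:8]>>CC(=O)[CH2:1][S:5]C(C)(C)C.[Br-:8]`.

Start with the drawing. The nucleophile `CC(C)(C)[S-:5]` carries its formal negative charge on S5, and S5 sits on a tert-butyl carbon. In the electrophile `CC(=O)[CH2:1][Br:8]`, C1 is a methylene carbon that bears Br8 and is joined directly to the carbonyl carbon of a methyl ketone. The S5-C1 bond forms and the C1-Br8 bond breaks in the same step, giving `CC(=O)CSC(C)(C)C` and `[Br-]`.

The forecaster reasoned that the neighbouring carbonyl group should help backside attack at the methylene carbon. It thought that a soft thiolate would suit this carbon and this leaving group. The tert-butyl group on sulfur was expected to cost something, and the forecaster judged that penalty to be moderate. The forecaster argued that a polar medium would favour the localised thiolate over the transition state, so the climb should stay clear of very small values. For the reaction energy, the forecaster reasoned that the new bond would be the stronger one and that bromide would carry the charge more comfortably than sulfur.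

Convention for everything below: unless something else is named, an energy here is an electronic energy at ωB97M-V/def2-TZVP on geometries from B3LYP-D3(BJ)/ma-def2-SVP (with p functions on hydrogen) in a conductor-like polarizable continuum model of acetonitrile, and a barrier is counted from the separated molecules; the geometries were optimised in that medium too. For the saddle point the calculation gives a 0.4 kcal/mol barrier in electronic energy above the separated molecules at ωB97M-V/def2-TZVP//B3LYP-D3(BJ)/ma-def2-SVP (with p functions on hydrogen) in a conductor-like polarizable continuum model of acetonitrile. On the height of the climb: the blind forecast of 12.0 kcal/mol for the barrier in electronic energy above the separated molecules at ωB97M-V/def2-TZVP//B3LYP-D3(BJ)/ma-def2-SVP (with p functions on hydrogen) in a conductor-like polarizable continuum model of acetonitrile was 11.6 kcal/mol too high. The two sides of the equation are linked by a reaction energy in electronic energy between the separate, relaxed molecules of the two sides at ωB97M-V/def2-TZVP//B3LYP-D3(BJ)/ma-def2-SVP (with p functions on hydrogen) in a conductor-like polarizable continuum model of acetonitrile that comes to -42.7 kcal/mol. The blind forecast of -16.0 kcal/mol for the reaction energy in electronic energy between the separate, relaxed molecules of the two sides at ωB97M-V/def2-TZVP//B3LYP-D3(BJ)/ma-def2-SVP (with p functions on hydrogen) in a conductor-like polarizable continuum model of acetonitrile was 26.7 kcal/mol too high.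

Now the kind of energy, one rung at a time. With vibrations in their ground state included, going from electronic energy to electronic energy with zero-point energy at B3LYP-D3(BJ)/ma-def2-SVP (with p functions on hydrogen) in a conductor-like polarizable continuum model of acetonitrile moves the barrier, counted from the separated molecules, by 0.3 kcal/mol, which counts as about the same. The enthalpy of activation is the difference in heat content between the saddle point and the chosen starting point, thermal terms included. For that rung, going from electronic energy to enthalpy at B3LYP-D3(BJ)/ma-def2-SVP (with p functions on hydrogen) in a conductor-like polarizable continuum model of acetonitrile moves the barrier, counted from the separated molecules, by 0.4 kcal/mol, which counts as about the same. The next rung is the free energy, where going from electronic energy to free energy (harmonic, 1 atm) at B3LYP-D3(BJ)/ma-def2-SVP (with p functions on hydrogen) in a conductor-like polarizable continuum model of acetonitrile raises the barrier, counted from the separated molecules, by 11.7 kcal/mol. Treating the soft vibrations differently, I get a 12.9 kcal/mol barrier in free energy (low modes after Grimme, 1 atm) above the separated molecules at ωB97M-V/def2-TZVP//B3LYP-D3(BJ)/ma-def2-SVP (with p functions on hydrogen) in a conductor-like polarizable continuum model of acetonitrile. Changing the standard state as well leaves an 11.0 kcal/mol barrier in free energy (low modes after Grimme, 1 M) above the separated molecules at ωB97M-V/def2-TZVP//B3LYP-D3(BJ)/ma-def2-SVP (with p functions on hydrogen) in a conductor-like polarizable continuum model of acetonitrile.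

Last question: from where do I count? The two partners form a complex on the way in, and from that complex the same saddle point shows a 2.5 kcal/mol barrier in electronic energy above the complex of the two partners at ωB97M-V/def2-TZVP//B3LYP-D3(BJ)/ma-def2-SVP (with p functions on hydrogen) in a conductor-like polarizable continuum model of acetonitrile. Beside it stands a 2.6 kcal/mol barrier in free energy (low modes after Grimme, 1 atm) above the complex of the two partners at ωB97M-V/def2-TZVP//B3LYP-D3(BJ)/ma-def2-SVP (with p functions on hydrogen) in a conductor-like polarizable continuum model of acetonitrile. On the distance between the two zeros at the geometry level, counted from the complex of the two partners the barrier in electronic energy at B3LYP-D3(BJ)/ma-def2-SVP (with p functions on hydrogen) in a conductor-like polarizable continuum model of acetonitrile is 4.5 kcal/mol higher than counted from the separated molecules. Keep basis-set superposition in mind: with a double-zeta basis, partners that sit close use each other's basis functions, so the complex and the saddle point both come out a few kcal/mol too low relative to the separated molecules.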